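One swap between the two structures: `O=C1C[C@@H](c2ccccc2F)O1` carries a 2-fluorophenyl group where `O=C1C[C@H](c2ccncc2)O1` carries a 4-pyridyl group. Both reactants are four-membered rings with a carbonyl group. Drawn with labels, the 2-fluorophenyl reaction is `O=[C:7]1[CH2:8][C@@H:3](c2ccccc2F)[O:2]1>>O=[C:7]=[O:2].Fc1ccccc1[CH:3]=[CH2:8]`, and the 4-pyridyl reaction is `O=[C:7]1[CH2:8][C@H:3](c2ccncc2)[O:2]1>>O=[C:7]=[O:2].c1cc([CH:3]=[CH2:8])ccn1`.

Going round the ring: C7 carries the carbonyl oxygen, C8 is the methylene carbon, C3 carries the varied group, and O2 links back to C7. Two bonds break, C8-C7 and C3-O2. That leaves `O=[C:7]=[O:2]` and an alkene that keeps the varied group. C8-C3 rises to a double bond, and O2-C7 rises to a double bond.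

Where is the change, relative to all this? The group stands directly on C3, an atom that loses its bond to O2. It stands next to C8, which loses its bond to C7. Inside the group, the fluorine of 2-fluorophenyl is on the ring carbon next to the one bound to C3, and the nitrogen of 4-pyridyl is opposite the carbon bound to C3.

Open questions for these notes. How much does the swap do to the barrier? Which breaking bond has come further at each transition state? Does the position of the transition state on the path differ? Do the charges on the ring atoms differ? Where does each reaction end?

Now the barrier. The level is ωB97M-V/def2-TZVP//B3LYP-D3(BJ)/def2-SVP in the gas phase and the energies are given in electronic energy, unless something else is named; a barrier is counted from the reactant at its lowest located minimum. In the calculation, from the 4-pyridyl member to the 2-fluorophenyl member the barrier in electronic energy above the reactant at its lowest located minimum at ωB97M-V/def2-TZVP//B3LYP-D3(BJ)/def2-SVP in the gas phase goes down by 2.0 kcal/mol, from 42.0 kcal/mol to 40.0 kcal/mol.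

Now the two transition states, each on its own terms. Bond orders are Wiberg bond orders in the IAO basis and charges are IAO charges, at B3LYP-D3(BJ)/def2-SVP. The bond at the swapped group is C3-O2, and its partner in breaking is C8-C7. Which of them has come further? The calculation finds that at the transition state of the 4-pyridyl member, C3-O2 is further along than C8-C7. And for the other ring, C3-O2 is further along than C8-C7 at the transition state of the 2-fluorophenyl member.

Where on the path do these saddle points sit? The transition state is central in both members.

Next, the overall progress of the breaking bonds, the ring-atom charges and the evenness of the bond changes, set side by side. Computed, the two members are about the same in the mean share of their change in bond order that the two breaking bonds have made, the charge on C8, the charge on C3, the charge on O2, the charge on C7 and the synchronicity, all at the transition state.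

Now the end of the step, with both products apart: the reaction energy in electronic energy between the separate, relaxed molecules of the two sides at ωB97M-V/def2-TZVP//B3LYP-D3(BJ)/def2-SVP in the gas phase for the 4-pyridyl member, -10.2 kcal/mol, is lower than that for the 2-fluorophenyl member, -8.9 kcal/mol.

A final note for later reading: how far does the gap hang on the method? The barrier in electronic energy above the reactant at its lowest located minimum at B3LYP-D3(BJ)/def2-SVP in the gas phase for the 4-pyridyl member, 35.2 kcal/mol, is higher than that for the 2-fluorophenyl member, 32.9 kcal/mol.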